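Student: If a paper gives a barrier for this step, how much of that number belongs to the level of theory?

Tutor: Start with the drawing, before any energy: `F/[CH:4]=[CH:8]/[CH:3]=[CH2:2].O=C[C:6](Cl)=[CH2:9]>>O=C[C@:6]1(Cl)[C@@H:4](F)[CH:8]=[CH:3][CH2:2][CH2:9]1`. In the first molecule, fluorine sits on C4, at one end of the four-carbon chain, and C2 at the other end is a methylene end. In the second molecule, C6 carries chlorine and the formyl group, and its partner C9 is a methylene end. The step drawn here, read from left to right, is a Diels-Alder reaction. C2-C9 and C4-C6 are the new bonds. C2-C3, C8-C4 and C9-C6 each drop to a single bond, and C3-C8 rises to a double bond. At the saddle point the reacting atoms form a ring of six atoms, and the transition state is exo.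

Two questions are open. How high is the barrier for this step, and how far does its value differ from level to level? The saddle point and the minima on both sides were optimised at B3LYP-D3(BJ)/def2-SVP, and every other level named below is a single point on those geometries.

Here the level is B3LYP-D3(BJ)/def2-SVP in the gas phase, energies are told in electronic energy and a barrier is measured from the separated molecules, save where something else is named. On that footing the calculation arrives at a barrier of 8.4 kcal/mol above the separated molecules, in electronic energy at B3LYP-D3(BJ)/def2-SVP in the gas phase. Beside it stands a reaction energy that comes to -45.2 kcal/mol between the separate, relaxed molecules of the two sides, in electronic energy at B3LYP-D3(BJ)/def2-SVP in the gas phase.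

Begin with the dispersion term. Removing it from the calculation gives a barrier of 17.4 kcal/mol above the separated molecules, in electronic energy at B3LYP/def2-SVP//B3LYP-D3(BJ)/def2-SVP in the gas phase. The whole step then comes with a reaction energy that comes to -36.4 kcal/mol between the separate, relaxed molecules of the two sides, in electronic energy at B3LYP/def2-SVP//B3LYP-D3(BJ)/def2-SVP in the gas phase. At B3LYP-D3(BJ)/def2-SVP, in electronic energy, the D3(BJ) dispersion term lowers the barrier, counted from the separated molecules, by 9.0 kcal/mol.

Now put the dispersion term back and change the basis set. This brings a barrier of 11.8 kcal/mol above the separated molecules, in electronic energy at B3LYP-D3(BJ)/def2-TZVP//B3LYP-D3(BJ)/def2-SVP in the gas phase. Paired with it is a reaction energy that comes to -37.8 kcal/mol between the separate, relaxed molecules of the two sides, in electronic energy at B3LYP-D3(BJ)/def2-TZVP//B3LYP-D3(BJ)/def2-SVP in the gas phase. Going from B3LYP-D3(BJ)/def2-SVP to B3LYP-D3(BJ)/def2-TZVP//B3LYP-D3(BJ)/def2-SVP, in electronic energy in the gas phase, raises the barrier, counted from the separated molecules, by 3.4 kcal/mol.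

Three other levels remain, each with its own name in what comes next. The first of them has a barrier of 14.6 kcal/mol above the separated molecules, in electronic energy at M06-2X/def2-TZVP//B3LYP-D3(BJ)/def2-SVP in the gas phase. The whole step comes with a reaction energy that comes to -44.7 kcal/mol between the separate, relaxed molecules of the two sides, in electronic energy at M06-2X/def2-TZVP//B3LYP-D3(BJ)/def2-SVP in the gas phase. Going from B3LYP-D3(BJ)/def2-SVP to M06-2X/def2-TZVP//B3LYP-D3(BJ)/def2-SVP, in electronic energy in the gas phase, raises the barrier, counted from the separated molecules, by 6.2 kcal/mol.

The second has a barrier of 9.1 kcal/mol above the separated molecules, in electronic energy at PBE0-D3(BJ)/def2-TZVP//B3LYP-D3(BJ)/def2-SVP in the gas phase. Beside it stands a reaction energy that comes to -48.1 kcal/mol between the separate, relaxed molecules of the two sides, in electronic energy at PBE0-D3(BJ)/def2-TZVP//B3LYP-D3(BJ)/def2-SVP in the gas phase. Going from B3LYP-D3(BJ)/def2-SVP to PBE0-D3(BJ)/def2-TZVP//B3LYP-D3(BJ)/def2-SVP, in electronic energy in the gas phase, moves the barrier, counted from the separated molecules, by 0.7 kcal/mol: the two values count as about the same.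

The third has a barrier of 16.1 kcal/mol above the separated molecules, in electronic energy at ωB97M-V/def2-TZVP//B3LYP-D3(BJ)/def2-SVP in the gas phase. Paired with it is a reaction energy that comes to -46.9 kcal/mol between the separate, relaxed molecules of the two sides, in electronic energy at ωB97M-V/def2-TZVP//B3LYP-D3(BJ)/def2-SVP in the gas phase. Going from B3LYP-D3(BJ)/def2-SVP to ωB97M-V/def2-TZVP//B3LYP-D3(BJ)/def2-SVP, in electronic energy in the gas phase, raises the barrier, counted from the separated molecules, by 7.7 kcal/mol.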